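Two bonds change in `CC(C)[O-:9].C1CC[CH:7]([Br:8])CC1>>CC(C)[O:9][CH:7]1CCCCC1.[Br-:8]`: O9-C7 forms and C7-Br8 breaks. O9 carries the formal negative charge, and C7 is the ring carbon that bears Br8. The step drawn here, read from left to right, is a bimolecular nucleophilic substitution of an alkyl halide by an anion.

How high is the barrier of this step, which kind of energy does the number belong to, and from which starting point is it counted? One saddle point stands behind every answer below.

Which number comes first? To start, energies are given in electronic energy at ωB97M-V/def2-TZVP//B3LYP-D3(BJ)/ma-def2-SVP (with p functions on hydrogen) in a conductor-like polarizable continuum model of acetonitrile, unless something else is named, and a barrier is counted from the separated molecules; the geometries were optimised in that medium too. The calculation finds a 7.3 kcal/mol barrier in electronic energy above the separated molecules at ωB97M-V/def2-TZVP//B3LYP-D3(BJ)/ma-def2-SVP (with p functions on hydrogen) in a conductor-like polarizable continuum model of acetonitrile.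

What does zero-point energy do to that height? Zero-point energy is the vibrational energy that a molecule retains even in its lowest quantum state. With this term in the count, the step stands at a 6.8 kcal/mol barrier in electronic energy with zero-point energy above the separated molecules at ωB97M-V/def2-TZVP//B3LYP-D3(BJ)/ma-def2-SVP (with p functions on hydrogen) in a conductor-like polarizable continuum model of acetonitrile.

And in enthalpy? Here the saddle point comes out with a 7.3 kcal/mol barrier in enthalpy above the separated molecules at ωB97M-V/def2-TZVP//B3LYP-D3(BJ)/ma-def2-SVP (with p functions on hydrogen) in a conductor-like polarizable continuum model of acetonitrile.

What happens in free energy? The step now shows a 17.2 kcal/mol barrier in free energy (harmonic, 1 atm) above the separated molecules at ωB97M-V/def2-TZVP//B3LYP-D3(BJ)/ma-def2-SVP (with p functions on hydrogen) in a conductor-like polarizable continuum model of acetonitrile. The treatment of the low modes is the next thing to vary, and the computed step has an 18.7 kcal/mol barrier in free energy (low modes after Grimme, 1 atm) above the separated molecules at ωB97M-V/def2-TZVP//B3LYP-D3(BJ)/ma-def2-SVP (with p functions on hydrogen) in a conductor-like polarizable continuum model of acetonitrile.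

What about the standard state? With the other standard state, the saddle point carries a 15.3 kcal/mol barrier in free energy (harmonic, 1 M) above the separated molecules at ωB97M-V/def2-TZVP//B3LYP-D3(BJ)/ma-def2-SVP (with p functions on hydrogen) in a conductor-like polarizable continuum model of acetonitrile. With the low modes treated as before, it carries a 16.8 kcal/mol barrier in free energy (low modes after Grimme, 1 M) above the separated molecules at ωB97M-V/def2-TZVP//B3LYP-D3(BJ)/ma-def2-SVP (with p functions on hydrogen) in a conductor-like polarizable continuum model of acetonitrile.

Every barrier up to here has started from the separated molecules. The two partners also form a complex, and that minimum at the reactant end of the path is a starting point of its own. What does the count look like from there? On this count the step has a 10.9 kcal/mol barrier in electronic energy above the complex of the two partners at ωB97M-V/def2-TZVP//B3LYP-D3(BJ)/ma-def2-SVP (with p functions on hydrogen) in a conductor-like polarizable continuum model of acetonitrile. Next stands a 9.7 kcal/mol barrier in enthalpy above the complex of the two partners at ωB97M-V/def2-TZVP//B3LYP-D3(BJ)/ma-def2-SVP (with p functions on hydrogen) in a conductor-like polarizable continuum model of acetonitrile. Then comes an 11.2 kcal/mol barrier in free energy (harmonic, 1 atm) above the complex of the two partners at ωB97M-V/def2-TZVP//B3LYP-D3(BJ)/ma-def2-SVP (with p functions on hydrogen) in a conductor-like polarizable continuum model of acetonitrile. The low modes bring the entry a 10.3 kcal/mol barrier in free energy (low modes after Grimme, 1 atm) above the complex of the two partners at ωB97M-V/def2-TZVP//B3LYP-D3(BJ)/ma-def2-SVP (with p functions on hydrogen) in a conductor-like polarizable continuum model of acetonitrile.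

A further question concerns the two zeros themselves: how far apart do they lie? Counted from the complex of the two partners the barrier in electronic energy at B3LYP-D3(BJ)/ma-def2-SVP (with p functions on hydrogen) in a conductor-like polarizable continuum model of acetonitrile is 3.1 kcal/mol higher than counted from the separated molecules. One caution: in a basis of this size each partner borrows the other's basis functions once the two are close, which lowers the complex and the transition state by a few kcal/mol against the separated molecules (basis-set superposition).

Where does the step lead? O9 is now bonded to C7 in `CC(C)OC1CCCCC1`, and Br8 stands alone as `[Br-]`. The path has a -50.8 kcal/mol reaction energy in electronic energy between the minima at the two ends of the path at B3LYP-D3(BJ)/ma-def2-SVP (with p functions on hydrogen) in a conductor-like polarizable continuum model of acetonitrile. The step shows a -54.1 kcal/mol reaction energy in electronic energy between the minima at the two ends of the path at ωB97M-V/def2-TZVP//B3LYP-D3(BJ)/ma-def2-SVP (with p functions on hydrogen) in a conductor-like polarizable continuum model of acetonitrile.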